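What has to be known first? The drawing: `Fc1cccc([CH2:1][CH2:9][O:4][CH:5]=[O:8])c1>>[OH:8][CH:5]=[O:4].Fc1cccc([CH:1]=[CH2:9])c1`. C1 is a methylene carbon carrying the meta-fluorophenyl ring and H1. Its neighbour C9 is a methylene carbon too, and it bears O4 of a formate group, whose carbon C5 holds the carbonyl oxygen O8.

Which bonds have to change? The H1-C1 bond and the C9-O4 bond break, and the H1-O8 bond forms. C1-C9 rises to a double bond, O4-C5 rises to a double bond, and C5-O8 drops to a single bond. At the transition state the reacting atoms form a ring of six atoms. The step drawn here, read from left to right, is an ester pyrolysis (syn elimination of an acid from a carboxylic or carbonic ester).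

What might the ring on C1 do to the height of the barrier? The forecaster reasoned that the aryl ring would conjugate with the forming double bond between C1 and C9. That conjugation should stabilise the transition state and bring the barrier down. And the energy of the products? The forecaster judged that the H1-O8 bond and the conjugated alkene would offset the loss of the C9-O4 bond. It expected a positive electronic reaction energy all the same.

Before any number can be trusted, its terms must be fixed. Unless something else is named, an energy here is an electronic energy at ωB97M-V/def2-TZVP on geometries from B3LYP-D3(BJ)/def2-SVP in the gas phase, and a barrier is counted from the reactant at its lowest located minimum.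

How high does the saddle point stand? The calculation gives a barrier in electronic energy above the reactant at its lowest located minimum at ωB97M-V/def2-TZVP//B3LYP-D3(BJ)/def2-SVP in the gas phase that comes to 50.2 kcal/mol. The blind forecast of 42.0 kcal/mol for the barrier in electronic energy above the reactant at its lowest located minimum at ωB97M-V/def2-TZVP//B3LYP-D3(BJ)/def2-SVP in the gas phase was 8.2 kcal/mol too low.

Does the figure depend on where the count starts? A second starting point stands beside the first, and there the path has a barrier in electronic energy above the minimum at the reactant end of the path at ωB97M-V/def2-TZVP//B3LYP-D3(BJ)/def2-SVP in the gas phase that comes to 48.9 kcal/mol.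

And what of the method, with the structures left alone? Keeping the structures of the saddle point and of the minima on both sides as B3LYP-D3(BJ)/def2-SVP gave them, the barrier in electronic energy above the reactant at its lowest located minimum in the gas phase is 45.7 kcal/mol at B3LYP-D3(BJ)/def2-SVP, 48.7 kcal/mol at B3LYP-D3(BJ)/6-31G(d), 45.5 kcal/mol at B3LYP-D3(BJ)/def2-TZVP, 50.2 kcal/mol at ωB97X-D/6-311+G(d,p) and 50.2 kcal/mol at ωB97M-V/def2-TZVP. One method at a time, the shifts can be read as follows. Going from B3LYP-D3(BJ)/def2-SVP to B3LYP-D3(BJ)/6-31G(d)//B3LYP-D3(BJ)/def2-SVP, in electronic energy in the gas phase, raises the barrier, counted from the reactant at its lowest located minimum, by 3.0 kcal/mol. Next, going from B3LYP-D3(BJ)/def2-SVP to B3LYP-D3(BJ)/def2-TZVP//B3LYP-D3(BJ)/def2-SVP, in electronic energy in the gas phase, moves the barrier, counted from the reactant at its lowest located minimum, by 0.2 kcal/mol, which counts as about the same. Then, going from B3LYP-D3(BJ)/def2-SVP to ωB97X-D/6-311+G(d,p)//B3LYP-D3(BJ)/def2-SVP, in electronic energy in the gas phase, raises the barrier, counted from the reactant at its lowest located minimum, by 4.5 kcal/mol.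

Where does the step lead? The path ends on an 8.9 kcal/mol reaction energy in electronic energy between the minima at the two ends of the path at ωB97M-V/def2-TZVP//B3LYP-D3(BJ)/def2-SVP in the gas phase. The same path carries an 8.1 kcal/mol reaction energy in electronic energy between the minima at the two ends of the path at B3LYP-D3(BJ)/def2-SVP in the gas phase. The products stand at a 16.1 kcal/mol reaction energy in electronic energy between the separate, relaxed molecules of the two sides at ωB97M-V/def2-TZVP//B3LYP-D3(BJ)/def2-SVP in the gas phase. The blind forecast of 10.0 kcal/mol for the reaction energy in electronic energy between the separate, relaxed molecules of the two sides at ωB97M-V/def2-TZVP//B3LYP-D3(BJ)/def2-SVP in the gas phase was 6.1 kcal/mol too low.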